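`C[N+:7](C)([CH2-:5])[CH2:1][CH2:4]C#N`

H4-C5, H4-C4 and C1-N7 are the bonds that have to be made and broken in `C[N+:7](C)([CH2-:5])[CH2:1][CH2:4]C#N>>C[N:7](C)[CH3:5].N#C[CH:4]=[CH2:1]`. The step drawn here, read from left to right, is an alpha',beta elimination of a free ammonium ylide over five centres, the ylide carbon taking the beta hydrogen, giving an alkene and a tertiary amine. The left side is one molecule, `[CH2-:5][N+:7](C)(C)[CH2:1][CH2:4]C#N`, a neutral ylide with formal charges on two bonded atoms: N7 carries the positive charge and C5, a methylene carbon, the negative one. Two methyl groups stand on N7. The chain from N7 runs through C1, a methylene carbon, to C4, which bears the cyano group and H4. The right side holds two molecules: the tertiary amine is trimethylamine, `C[N:7](C)[CH3:5]`, and the alkene is acrylonitrile, `[CH2:1]=[CH:4]C#N`. New on the product side is H4-C5, the bond that turns C5 into the third methyl group on N7. Gone are H4-C4, which held that hydrogen on C4, and C1-N7, which joined the chain to the nitrogen. Both products are free of formal charge. C4-C1 rises to a double bond, with the cyano group on C4 and C1 as the methylene end. The geometries, the harmonic frequencies and the energies all come from one level, B3LYP-D3(BJ)/def2-SVP in the gas phase; the two reaction energies told here are taken between the separate, relaxed molecules of the two sides, as the product side's energy less the reactant side's; in this class one molecule becomes two. A correction of -2.9 kcal/mol leads from this step's reaction energy of -41.3 kcal/mol in electronic energy to -44.2 kcal/mol with zero-point energy. Zero-point energy is what vibrations hold even at absolute zero; where one molecule splits, some of its vibrations turn into translation and rotation of the two parts, which takes from the product side's zero-point energy. Taking every class together, over 8,144 computed steps in which one molecule becomes two, none larger than 24 non-hydrogen atoms, the middle one of the corrections is -3.8 kcal/mol; four in five stay between -5.0 kcal/mol and -2.4 kcal/mol; where no class is known, take 3.8 kcal/mol off the electronic reaction energy and keep a margin of 1.4 kcal/mol. -3.4 kcal/mol is the median correction of 34 counted steps of this one class; four in five of them lie from -3.7 kcal/mol to -3.0 kcal/mol; this step lies over that range. The finer rule puts the reaction energy with zero-point energy of a further step of the class at its electronic reaction energy less 3.4 kcal/mol, margin 0.4 kcal/mol, that range's farthest reach from its median; neither margin says how accurate a reaction energy is at this level: each measures the spread of the correction. On this step, by the count of molecules alone, -41.3 kcal/mol less 3.8 kcal/mol gives -45.1 kcal/mol, 0.9 kcal/mol from the computed -44.2 kcal/mol: inside the count's margin of 1.4 kcal/mol. The class's rule on this step: -41.3 kcal/mol less 3.4 kcal/mol gives -44.7 kcal/mol, 0.5 kcal/mol from the computed -44.2 kcal/mol, outside the class's margin of 0.4 kcal/mol; of the two the class's rule lands nearer.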